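`C[NH:8][C@H:2](N)[CH2:4][CH:7]=O`

Before any number is trusted, the bookkeeping has to be right. Three bonds are at stake: N8-C7 forms, C4-C7 breaks, and C2-N8 breaks. The reactant is `C[NH:8][C@H:2](N)[CH2:4][CH:7]=O`. In it the methylamino nitrogen N8 is attached to C2, C2 carries a further amino group and is bonded to the methylene carbon C4, and C4 is bonded to the aldehyde carbon C7. The products are `N[CH:2]=[CH2:4]` and `C[NH:8][CH:7]=O`. So N8 leaves C2 and ends up on C7, while C7 is cut loose from C4. C2-C4 rises to a double bond. The atoms N8, C2, C4 and C7 are joined in a chain in the reactant, and the new bond links the two ends of that chain, so the reacting atoms form a ring of four atoms at the transition state.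

What has to be known? Do the three bonds change in one motion or in sequence? Where on the path does the transition state lie? How high is the barrier?

Two conventions must be fixed, or the numbers mean nothing. For the bonds, bond orders are Wiberg bond orders in the IAO basis. For the energies, energies are given in electronic energy at B3LYP-D3(BJ)/def2-SVP in the gas phase, unless something else is named, and a barrier is counted from the minimum at the reactant end of the path.

Now the path can be walked from the reactant end. The things to look at are the distance between N8 and C7 and the lengths of the other two bonds at stake. The calculation finds that at 25% of the stretch of the path in which the bonds change the electronic energy at B3LYP-D3(BJ)/def2-SVP in the gas phase is 22.9 kcal/mol above the minimum at the reactant end of the path, with N8-C7 at 1.87 Å (bond order 0.41), C4-C7 at 1.56 Å (0.93), C2-N8 at 1.61 Å (0.84).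

The next thing to ask is where the top is. On that, the transition state lies at 54% of the stretch of the path in which the bonds change. What do the three bonds look like there? In the computed path, at 54% of the stretch of the path in which the bonds change the electronic energy at B3LYP-D3(BJ)/def2-SVP in the gas phase is 41.8 kcal/mol above the minimum at the reactant end of the path, with N8-C7 at 1.58 Å (bond order 0.78), C4-C7 at 1.67 Å (0.75), C2-N8 at 2.13 Å (0.33).

Does the sequence of the bond changes have a definite answer? For the two bonds at N8, along the path N8-C7 and C2-N8 change together. For the carbon-carbon bond, along the path N8-C7 changes before C4-C7, and along the path C2-N8 changes before C4-C7.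

How high, then, is the climb, and does the figure depend on the method? The optimised path has a barrier in electronic energy above the minimum at the reactant end of the path at B3LYP-D3(BJ)/def2-SVP in the gas phase that comes to 41.8 kcal/mol. A second treatment on the same geometries yields a barrier in electronic energy above the minimum at the reactant end of the path at ωB97M-V/def2-TZVP//B3LYP-D3(BJ)/def2-SVP in the gas phase that comes to 46.4 kcal/mol.

One check remains: are the two fragments really apart at the product end, and where does the energy stand there? At the end of the walk, at 100% of the stretch of the path in which the bonds change the electronic energy at B3LYP-D3(BJ)/def2-SVP in the gas phase is 12.3 kcal/mol above the minimum at the reactant end of the path, with N8-C7 at 1.39 Å (bond order 1.13), C4-C7 at 2.53 Å (0.05), C2-N8 at 2.69 Å (0.01).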